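`C[C:7](=[O:8])[C@@H:5](C1CCCC1)[SiH3:2]`

C5 carries the silyl group Si2, a hydrogen and a cyclopentyl ring. Next to it stands C7, a carbonyl carbon that bears a methyl group and is double-bonded to O8. The step as drawn is `C[C:7](=[O:8])[C@@H:5](C1CCCC1)[SiH3:2]>>C/[C:7]([O:8][SiH3:2])=[CH:5]/C1CCCC1`. As drawn, from left to right, this step is a 1,3-shift of a silyl group from carbon to oxygen. In the drawn structure on the right, Si2 sits on O8, while C5 keeps its hydrogen and its ring and C7 keeps its methyl group. Si2-O8 forms and Si2-C5 breaks. In the drawing, C7-O8 drops to a single bond and C5-C7 rises to a double bond.

From the structures one would expect O8 to attack Si2 while Si2 is still bonded to C5. The forecaster reasoned that the attack of O8 should precede the loss of C5 from silicon, so that Si2-O8 would lead and Si2-C5 would lag. The forecaster assumed one continuous path through a single transition state with no intermediate. The forecaster argued that a strong silicon-oxygen bond replacing a weak silicon-carbon bond would release energy, and it concluded that the transition state should be early. The barrier would stand above what the energy release alone might suggest.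

Energies are given in electronic energy at B3LYP-D3(BJ)/def2-SVP in the gas phase, unless something else is named, and a barrier is counted from the minimum at the reactant end of the path. The bond orders are of Wiberg's kind, in the IAO basis. The atoms to watch along the path are Si2, O8 and C5. 25% into the stretch of the path in which the bonds change, the electronic energy at B3LYP-D3(BJ)/def2-SVP in the gas phase stands at 22.2 kcal/mol above the minimum at the reactant end of the path; Si2-O8 is 2.18 Å long (bond order 0.18), Si2-C5 is 2.01 Å long (0.76).

Where does the transition state lie? The transition state comes at 53% of the stretch of the path in which the bonds change. What do Si2-O8 and Si2-C5 look like at that point? 53% into the stretch of the path in which the bonds change, the electronic energy at B3LYP-D3(BJ)/def2-SVP in the gas phase stands at 34.9 kcal/mol above the minimum at the reactant end of the path; Si2-O8 is 1.92 Å long (bond order 0.45), Si2-C5 is 2.26 Å long (0.40). On its place along the path, the blind forecast that the transition state would be early does not hold: the two forming and breaking bonds have made 55% of their change in bond order at the transition state, on average: by that measure (under 40% early, over 60% late) it is central; where it lies on the way, in per cent of the stretch, is another measure.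

Do the two bonds change together or one after the other? Si2-O8 is half changed at 50% of the stretch of the path in which the bonds change, and Si2-C5 is half changed at 51% of that stretch. The blind forecast that Si2-O8 would change before Si2-C5 along the path stays open: the calculation does not settle it.

How high is the saddle point? The calculation gives a barrier of 30.9 kcal/mol in electronic energy above the minimum at the reactant end of the path at ωB97M-V/def2-TZVP//B3LYP-D3(BJ)/def2-SVP in the gas phase. Beside it stands a barrier of 34.9 kcal/mol in electronic energy above the minimum at the reactant end of the path at B3LYP-D3(BJ)/def2-SVP in the gas phase. The blind forecast of 30.0 kcal/mol for the barrier in electronic energy above the minimum at the reactant end of the path at B3LYP-D3(BJ)/def2-SVP in the gas phase was 4.9 kcal/mol too low. As for the shape of the profile, the blind forecast that the path would run in one stage holds: the path runs in one stage.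

On the far side of the saddle point, attention goes to Si2-C5. 99% into the stretch of the path in which the bonds change, the electronic energy at B3LYP-D3(BJ)/def2-SVP in the gas phase stands at 12.7 kcal/mol above the minimum at the reactant end of the path; Si2-O8 is 1.72 Å long (bond order 0.74), Si2-C5 is 2.81 Å long (0.03). At 99% of that stretch the path is not yet at its end: the energy there lies 18.5 kcal/mol above the minimum at the product end of the path. The step has a -5.8 kcal/mol reaction energy in electronic energy between the minima at the two ends of the path at B3LYP-D3(BJ)/def2-SVP in the gas phase.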